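In the reactant `CC(C)(C)[C:5](/[CH:3]=[N:9]/C)=[CH:6]/[O:2][C:1](C)=O`, a tert-butyl group sits on C5, the carbon in the middle of an open chain of five atoms that runs from O2 through C6, C5 and C3 to N9. At one end of this chain, O2 carries an acetyl group, attached through its carbonyl carbon C1, which also bears a methyl group and a doubly bonded oxygen. At the other end, N9 carries a methyl group and is doubly bonded to C3, so this end of the molecule is an imine. C3 and C6 each bear one hydrogen. C5 and C6 share a double bond, so O2 belongs to an enol ester. The product is `CC(C)(C)/[C:5](=[CH:3]/[N:9](C)[C:1](C)=O)[CH:6]=[O:2]`. As drawn, from left to right, this step is a 1,5-shift of an acyl group from oxygen to nitrogen. Counted from O2, N9 is the fifth atom of the chain. At the two ends of the chain, the O2-C1 bond breaks and the N9-C1 bond forms, so C1 exchanges its partner, oxygen for nitrogen, and keeps its methyl group and its carbonyl oxygen. Along the chain, the double bonds change place in the same step: C6-O2 rises to a double bond, C3-C5 rises to a double bond, N9-C3 drops to a single bond, and C5-C6 drops to a single bond. As drawn, the tert-butyl group on C5, the methyl group on N9 and the hydrogens on C3 and C6 stay on their atoms. Both sides of the reaction are open chains, with a ring in neither molecule. New in the product are an amide at N9 and an aldehyde at C6, joined through the carbon-carbon double bond C3-C5. Counted from the reactant at its lowest located minimum; in this class one molecule passes through the saddle point; all at B3LYP-D3(BJ)/def2-SVP, geometries and harmonic frequencies too, as an ideal gas at 298.15 K and 1 atm. The Gibbs free energy of activation is the electronic barrier plus the changes in zero-point energy and thermal enthalpy, plus the entropy term, which is minus the temperature times the change in entropy. This reaction's barrier: 14.0 kcal/mol in electronic energy, 15.4 kcal/mol in free energy; the correction is +1.4 kcal/mol. By itself the entropy term is +2.5 kcal/mol: on one molecule's way to the saddle point, translation and nearly all rotation stay as they were. Four in five of 96 counted reactions of the class show a correction from +1.2 kcal/mol to +2.5 kcal/mol, median +2.0 kcal/mol; here it lies inside that range. Among these reactions a correction of +2.0 kcal/mol brought the electronic barrier to the one in free energy, within a margin of 0.8 kcal/mol, in at least four cases in five. Here: 16.0 kcal/mol by the sum, 15.4 kcal/mol by the calculation: 0.6 kcal/mol apart, inside the margin.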